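`O=c1o[cH:8][cH:2][cH:6][c:4]1Cl.FC(F)[C:1]#[CH:3]>>O=C1O[C@H:8]2[CH:2]=[CH:6][C@:4]1(Cl)[C:1](C(F)F)=[CH:3]2`

`O=c1o[cH:8][cH:2][cH:6][c:4]1F.FC(F)[C:1]#[CH:3]>>O=C1O[C@@H:8]2[CH:2]=[CH:6][C@@:4]1(F)[C:1](C(F)F)=[CH:3]2`

The two reactions shown share their class: either one, taken from left to right as drawn, is a Diels-Alder reaction of a 2-pyrone with an alkyne.

In the chloro member and the fluoro member alike, the alkyne on the left-hand side carries a difluoromethyl group on C1 and a hydrogen on C3. The pyrone beside it is a single ring: the ring oxygen, C8, C2, C6, C4 and the carbonyl carbon. The right-hand side of each reaction is one bicyclic molecule with C4 and C8 as its bridgeheads. Three two-atom bridges link them: C1 and C3, C6 and C2, and the carbonyl carbon with the ring oxygen. Two bonds form, C4-C1 and C8-C3, and these are the bonds that the right-hand side has and the left-hand side has not. No link between two atoms is gone. C1-C3, a triple bond on the left-hand side, is a double bond on the right-hand side; C4-C6 and C2-C8 drop to single bonds, and C6-C2 rises to a double bond. The one group changed is the halogen: a chlorine atom in the chloro member, a fluorine atom in the fluoro member. On the left-hand side it stands on C4, a ring carbon next to the carbonyl carbon. On the right-hand side it stands on the same C4, now a bridgehead, directly on the new bond C4-C1 and next to C6.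

Both reaction energies are defined alike: the difference between the separate, relaxed molecules of the two sides, with the left-hand side subtracted; only the kind of energy changes; level and medium stay B3LYP-D3(BJ)/def2-SVP and the gas phase; lower means further towards the negative; at 1.0 kcal/mol or less apart, two reaction energies are too close to call; the same structures, optimised at B3LYP-D3(BJ)/def2-SVP, are used for both kinds of energy, and the harmonic frequencies come from that level; in the free energies the temperature is 298.15 K and each molecule is an ideal gas at 1 atm; two molecules end as one in both reactions: translation and rotation are given up for vibration, a loss of entropy that the free energy counts and the electronic energy does not.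

In electronic energy the chloro member shows a reaction energy of -40.1 kcal/mol, the fluoro member one of -42.2 kcal/mol; the difference comes to 2.1 kcal/mol, and the lower value belongs to the fluoro member.

Taken in free energy, the reaction energy is -22.0 kcal/mol in the chloro member's case and -24.5 kcal/mol in the fluoro member's, so that the fluoro member lies 2.5 kcal/mol lower.

The difference, the fluoro member's reaction energy less the chloro member's, is what a formal exchange would cost or give: the fluoro member's reaction forwards together with the chloro member's backwards.

As the kind of energy changes, the chloro member's reaction energy shifts by +18.1 kcal/mol, the fluoro member's by +17.7 kcal/mol; the difference was -2.1 kcal/mol and becomes -2.5 kcal/mol: a change of 0.4 kcal/mol.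

Within the class (533 counted pairs from 315 reactions), one reaction energy shifts by 17.9 kcal/mol and a pair's difference by 0.6 kcal/mol (median sizes); in eight pairs out of ten the difference changes by 1.9 kcal/mol at most; a lower member can be named in electronic energy in 414 pairs: in free energy the same member is lower in 359, the other in 2, and the call is too close in 53; this pair was itself counted.

Given a further pair from this class, take the difference in free energy to be its value in electronic energy: within 1.9 kcal/mol of that value eight times out of ten; of the 414 ranked pairs the ranking survives in 359; the 0.6 kcal/mol of a difference compares with 17.9 kcal/mol for a reaction energy on its own: at least double; agreement between the two settings is counted; the accuracy of the harmonic treatment is a separate matter.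

Held against that rule, this pair's difference changes by 0.4 kcal/mol, within the rule's 1.9 kcal/mol; the ranking is the same both times: the fluoro member lies lower in electronic energy and in free energy.

How often such an estimate holds was counted on some computed cases of the class; for further cases it may hold less often.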